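`C[C-:1]=[N+:4]=[C:6](O)/[CH:2]=[CH:9]/C`

Picture what the forecaster thought on seeing the structures: it pictured the C1, N4, C6 unit as a dipole that would have to bend. You can follow this on the drawing yourself. The reactant is `C[C-:1]=[N+:4]=[C:6](O)/[CH:2]=[CH:9]/C`. C1 carries a methyl group and the formal negative charge, N4 carries the formal positive charge, and C6 bears a hydroxyl group and the chain that runs through C2 to C9. C9 carries a methyl group of its own.

What has to happen? C9-C1 forms, and a ring of five atoms closes to give `C[C:1]1=[N:4][C:6](O)=[CH:2][CH:9]1C`. On the drawing no bond breaks.

The forecaster reasoned that the cost would be that of bending the dipole and turning the alkenyl arm round toward C1. It thought the hydroxyl group would steady the reactant and so would add something to the barrier. The forecaster judged that the two methyl groups would alter the outcome only slightly. The forecaster argued that a charged, high-energy reactant passing into a neutral closed ring should release a great deal of energy. From that it reasoned that the transition state should come early, with the new bond expected to be still long. The forecaster concluded that the barrier should be low.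

Now to the calculation. How does the path look? Here the path runs in one stage. Where do the two carbon ends stand at the top? The calculation gives C9-C1 measuring 2.50 Å at the transition state, and in the closed ring it gives C9-C1 measuring 1.52 Å at the product end of the path.

How far along is the bonding itself? A word on definitions: bond orders are Wiberg bond orders in the IAO basis and charges are IAO charges, at B3LYP-D3(BJ)/def2-SVP. The calculation gives a bond order of 0.28 for C9-C1 at the transition state, and C9-C1 has made 23% of its change in bond order. Around the ring you find a bond order of 1.57 for C9-C2, a bond order of 1.26 for C6-C2 and a bond order of 1.39 for C6-N4. And the charges on the two ends? At the start the calculation gives C1 with a charge of -0.08 e at the reactant end of the path and C9 with a charge of -0.11 e. At the top it gives C1 with a charge of -0.02 e at the transition state and C9 with a charge of -0.11 e.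

Now you need energies, and a convention for them: energies are given in electronic energy at ωB97M-V/def2-TZVP//B3LYP-D3(BJ)/def2-SVP in the gas phase, unless something else is named, and a barrier is counted from the minimum at the reactant end of the path. How high is the climb? The calculation gives a barrier of 6.7 kcal/mol in electronic energy above the minimum at the reactant end of the path at ωB97M-V/def2-TZVP//B3LYP-D3(BJ)/def2-SVP in the gas phase. And across the whole step? The calculation gives a reaction energy of -54.5 kcal/mol in electronic energy between the minima at the two ends of the path at ωB97M-V/def2-TZVP//B3LYP-D3(BJ)/def2-SVP in the gas phase.

Take the items one by one. On the position of the saddle point: the blind forecast that the transition state would be early holds: the saddle point is early. On the distance between the two carbon ends: the blind forecast of 2.25 Å for C9-C1 at the transition state came out 0.25 Å too short. On the barrier: the blind forecast of 13.0 kcal/mol for the barrier in electronic energy above the minimum at the reactant end of the path at ωB97M-V/def2-TZVP//B3LYP-D3(BJ)/def2-SVP in the gas phase came out 6.3 kcal/mol too high.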